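The forecaster pictured a vinyl group sliding from one carbon to its neighbour while a proton crosses from nitrogen to oxygen. What do the drawn structures themselves say? The reactant `C=[CH:1][C:5](C)([CH:6]=[O:2])[NH:3]C` has a carbon, C5, bearing four groups: a methyl group, a methylamino group through N3, a formyl group through C6, and a vinyl group through C1. In the product `C=[CH:1][CH:6]([OH:2])/[C:5](C)=[N:3]/C` the vinyl group stands on C6. So C5-C1 breaks and C6-C1 forms. H3 is bonded to N3 in the reactant and to O2 in the product, which means that N3-H3 breaks and O2-H3 forms. C5-N3 rises to a double bond, and C6-O2 drops to a single bond.

How would somebody without a computer go on from here? The forecaster reasoned that the lone pair on nitrogen should push toward C5 and help the vinyl group to leave. It thought the vinyl group should migrate readily, since its pi system could spread charge at the bridging carbon. Still, the forecaster judged the step to be demanding, since a carbon group and a proton would have to move at once with no catalyst. From that it expected the barrier that its forecast names. The forecaster thought the reaction should be somewhat favourable in energy, so the transition state should lie near the middle of the path. With such a transition state, the breaking C5-C1 bond was expected to be clearly stretched. The proton was expected to stand about midway between N3 and O2, so that the O2-H3 contact would exceed a finished hydroxyl bond somewhat.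

What has to be known to test this? To begin with, the geometry at the saddle point. The calculation gives lengths of 1.86 Å for C6-C1 and 1.98 Å for O2-H3 and 2.07 Å for C5-C1 and 1.03 Å for N3-H3 at the transition state. For reference, the carbon bond that breaks starts from a C5-C1 distance of 1.54 Å at the reactant end of the path, and the bond from nitrogen to the proton starts from an N3-H3 distance of 1.02 Å. The hydroxyl bond ends as an O2-H3 distance of 0.98 Å at the product end of the path.

Lengths alone do not tell how far a bond has changed, and a second measure is needed; bond orders are Wiberg bond orders in the IAO basis and charges are IAO charges. By this measure, C5-C1 has covered 66% of the way to its product bond order at the transition state, and C6-C1 has covered 48% of the way to its product bond order. What of the proton? For the bond to oxygen, O2-H3 has covered 6% of the way to its product bond order, and for the bond to nitrogen, N3-H3 has covered 10% of the way to its product bond order. Over the set, on average the four forming and breaking bonds stand at 33% of their change in bond order. Does the proton move with the carbon group along the path? According to the calculation, along the path C5-C1 changes before O2-H3, and along the path N3-H3 and O2-H3 change together. Even so, along the path the bonds change in one stage.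

Where does the charge go while the proton waits? The calculation puts O2 with a charge of -0.38 e at the reactant end of the path and O2 with a charge of -0.60 e at the transition state. On nitrogen it finds N3 with a charge of -0.40 e at the reactant end of the path and N3 with a charge of -0.26 e at the transition state.

Now the height of the climb, which needs a convention: what follows is electronic energy at B3LYP-D3(BJ)/def2-SVP in the gas phase wherever nothing else is named, with each barrier counted from the minimum at the reactant end of the path. Does the number depend on the functional? The calculation finds that on this one geometry the barrier in electronic energy above the minimum at the reactant end of the path in the gas phase comes to 34.8 kcal/mol at M06-2X/def2-TZVP, 35.9 kcal/mol at ωB97M-V/def2-TZVP and 33.4 kcal/mol at B3LYP-D3(BJ)/def2-SVP. Between the two ends it gives a reaction energy of -2.4 kcal/mol in electronic energy between the minima at the two ends of the path at B3LYP-D3(BJ)/def2-SVP in the gas phase.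

That leaves the four items of the forecast, one by one. On the barrier: the blind forecast of 34.0 kcal/mol for the barrier in electronic energy above the minimum at the reactant end of the path at B3LYP-D3(BJ)/def2-SVP in the gas phase came out 0.6 kcal/mol too high, which counts as a hit. On the carbon bond that breaks: the blind forecast of 2.05 Å for C5-C1 at the transition state came out 0.02 Å too short, which counts as a hit. On the distance from the proton to oxygen: the forecast of 1.35 Å for O2-H3 came out 0.63 Å too short. On the place of the saddle point along the path: the blind forecast that the transition state would be central does not hold: the saddle point is early.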